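Which groups sit on the reacting atoms? You can read them off the reaction as drawn: `C[C@@H:6]1[CH2:1][C:4](=O)[N:9]1C>>C[CH:6]=[CH2:1].C[N:9]=[C:4]=O`. The step drawn here, read from left to right, is a [2+2] cycloreversion of a beta-lactam to an alkene and an isocyanate. On the left you have one molecule, `C[C@@H:6]1[CH2:1][C:4](=O)[N:9]1C`, with a four-membered ring. C6 carries a methyl group and a hydrogen, and it is the stereocentre as drawn. C1 is a methylene carbon, C4 is the carbonyl carbon, and N9 carries a methyl group. What do you have on the right? You have two molecules: the alkene `[CH2:1]=[CH:6]C`, built on C6 and C1, and the isocyanate `C[N:9]=[C:4]=O`, built on N9 and C4. Which bonds are gone? C1-C4 breaks, and C6-N9 breaks. Which are new on the product side? C1-C6 rises to a double bond, and N9-C4 rises to a double bond. Reaction energies are differences between the separate, relaxed molecules of the two sides; the geometries come from B3LYP-D3(BJ)/def2-SVP and stay the same at both levels; the comparison is of electronic energies in the gas phase. From M06-2X/def2-TZVP to ωB97M-V/def2-TZVP this step's reaction energy goes from 17.3 kcal/mol to 19.8 kcal/mol; the shift is +2.5 kcal/mol. Among the 46 steps counted for this class, the median shift is +2.5 kcal/mol, with eight of ten between +1.6 kcal/mol and +3.2 kcal/mol; this step is among those counted and lies inside that span. On a further step of the class, add 2.5 kcal/mol to its reaction energy at M06-2X/def2-TZVP to estimate the one at ωB97M-V/def2-TZVP, allowing 0.9 kcal/mol, as far as that span reaches from the median; what the margin covers is the shift's spread among the counted steps, not the error of either level. On this step 17.3 kcal/mol plus 2.5 kcal/mol gives 19.8 kcal/mol, which is the value computed at ωB97M-V/def2-TZVP to the tenth.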